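The question is which bonds change in the step `CC(C)[C:2](=O)[NH:9][CH3:8]>>[NH:9]=[CH2:8].CC(C)[CH:2]=O`, how high its barrier is and where its transition state lies.

Start with the drawn reactant, `CC(C)[C:2](=O)[NH:9][CH3:8]`. The carbonyl carbon C2 carries an isopropyl group and a doubly bonded oxygen, and its third neighbour is the nitrogen N9. N9 bears one hydrogen and the methyl carbon C8, and H8 is one of the three hydrogens on C8. On the product side, C8 stays bonded to N9 and keeps its other two hydrogens, which gives `[CH2:8]=[NH:9]`. C2 keeps the isopropyl group and the oxygen and ends up bonded to the former H8, which gives `CC(C)[CH:2]=O`. Read from these drawings, C2-H8 forms, C8-H8 breaks, N9-C2 breaks and C8-N9 rises to a double bond. The reacting atoms C2, N9, C8 and H8 form a ring of four atoms at the transition state.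

From the structures alone, the forecaster reasoned that the migrating hydrogen must bridge two carbons held close by the nitrogen between them. It argued that the angles at that hydrogen would be far from linear. The forecaster thought that breaking the amide carbon-nitrogen bond would also give up the delocalisation of the nitrogen lone pair into the carbonyl group. It concluded that the products should lie well above the reactant. The forecaster judged that the four-membered ring and the lost delocalisation would set the height of the barrier, and that an uphill step should have a transition state resembling the products, hence a late one. Within the motion, the forecaster expected C8-H8 to change first, with the hydrogen well detached while C2-H8 was still forming. The forecaster expected no intermediate and no shelf, and it reasoned that the path would run in a single stage.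

The answer now follows the path from the reactant end onward. At each point there are two things to read: the energy and the state of the bonds. For what comes next, energies are given in electronic energy at B3LYP-D3(BJ)/def2-SVP in the gas phase, unless something else is named, and a barrier is counted from the minimum at the reactant end of the path. By bond order is meant the Wiberg bond order in the IAO basis.

The bonds to look at are C2-H8, C8-H8 and N9-C2: 24% into the stretch of the path in which the bonds change, the electronic energy at B3LYP-D3(BJ)/def2-SVP in the gas phase stands at 34.4 kcal/mol above the minimum at the reactant end of the path; C2-H8 is 2.07 Å long (bond order 0.01), C8-H8 is 1.11 Å long (0.93), N9-C2 is 1.52 Å long (0.94).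

The next thing to ask is how high the top of the climb stands. The calculation finds a 93.1 kcal/mol barrier in electronic energy above the minimum at the reactant end of the path at B3LYP-D3(BJ)/def2-SVP in the gas phase. Beside it stands a 93.2 kcal/mol barrier in electronic energy above the minimum at the reactant end of the path at ωB97M-V/def2-TZVP//B3LYP-D3(BJ)/def2-SVP in the gas phase. On the height of the climb, the blind forecast of 72.0 kcal/mol for the barrier in electronic energy above the minimum at the reactant end of the path at B3LYP-D3(BJ)/def2-SVP in the gas phase lies 21.1 kcal/mol under the calculated value.

Where does the transition state lie? The transition state lies at 61% of the stretch of the path in which the bonds change. The blind forecast that the transition state would be late holds: judged by how far the bond changes have come, the transition state is late.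

Do the bonds change together or one after the other? The three bonds can be placed on one scale: C2-H8 is half changed at 59% of the stretch of the path in which the bonds change; C8-H8 is half changed at 55% of that stretch; N9-C2 is half changed at 58% of that stretch. The sequence comes to this: the blind forecast that C8-H8 would change before C2-H8 along the path does not hold: along the path C8-H8 and C2-H8 change together. Along the path C8-H8 and N9-C2 change together. On the shape of the path, the blind forecast that the path would run in one stage holds: the path runs in one stage.

Past the saddle point, the same three bonds are worth a second look: 98% into the stretch of the path in which the bonds change, the electronic energy at B3LYP-D3(BJ)/def2-SVP in the gas phase stands at 67.9 kcal/mol above the minimum at the reactant end of the path; C2-H8 is 1.13 Å long (bond order 0.86), C8-H8 is 2.09 Å long (0.02), N9-C2 is 2.13 Å long (0.14).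

The point at 98% of that stretch is not the path's end: its energy stands 28.0 kcal/mol above the minimum at the product end of the path. The step comes to a 39.9 kcal/mol reaction energy in electronic energy between the minima at the two ends of the path at B3LYP-D3(BJ)/def2-SVP in the gas phase.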